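`O=[N+]([O-])c1ccc(-[n:4]2[n:7][n:3][c:6](C(F)(F)F)[n:9]2)cc1`

What must happen to the bonds C6-N3, N4-N7, C6-N9 and N7-N3 in the step `O=[N+]([O-])c1ccc(-[n:4]2[n:7][n:3][c:6](C(F)(F)F)[n:9]2)cc1>>O=[N+]([O-])c1ccc([N-:4][N+:9]#[C:6]C(F)(F)F)cc1.[N:7]#[N:3]`, and what barrier does that step carry?

As drawn, from left to right, this step is a loss of dinitrogen from a 2,5-disubstituted tetrazole to a nitrile imine.

Two bonds have to break, C6-N3 and N4-N7, and no bond between atoms that were apart in the reactant has to be made. The reactant holds a five-membered ring of four nitrogens and one carbon, with a benzene ring on one ring nitrogen and a trifluoromethyl group on the ring carbon. Read round the ring, the atoms stand as N4, N7, N3, C6, N9, and N9 is bonded to N4. N4 has three neighbours: N7, N9 and a carbon of the benzene ring, whose nitro group stands para to N4. C6 also has three neighbours: N3, N9 and the carbon of the trifluoromethyl group. N7, N3 and N9 carry no substituent. The two bonds to break are the ones that tie N7 and N3 to the rest of the ring, so these two atoms leave as one molecule, dinitrogen, in which N7-N3 is a triple bond. The ring is gone from the other product, which has N4, N9 and C6 in an open chain. In that chain C6-N9 is drawn as a triple bond, N9 bears a positive formal charge and N4 bears a negative formal charge. The nitro group and the trifluoromethyl group are drawn the same on both sides of the arrow.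

On geometries from B3LYP-D3(BJ)/def2-SVP throughout: electronic energies in the gas phase, with barriers from the reactant at its lowest located minimum. From M06-2X/def2-TZVP to ωB97M-V/def2-TZVP this step's barrier goes from 45.4 kcal/mol to 46.6 kcal/mol: by +1.2 kcal/mol. Eight of ten of the 171 steps of its class computed alike show a move between +0.7 kcal/mol and +1.8 kcal/mol, with a median of +1.3 kcal/mol: this step lies inside that span. Add the class's median to a barrier at M06-2X/def2-TZVP: in eight of ten or more of these steps the sum lay within 0.6 kcal/mol of the barrier at ωB97M-V/def2-TZVP; on a next step of the class allow for as much. For this step too the sum came within the allowance: 46.7 kcal/mol, 0.1 kcal/mol from its barrier at ωB97M-V/def2-TZVP; taken as it is, the barrier at M06-2X/def2-TZVP misses that at ωB97M-V/def2-TZVP by 1.2 kcal/mol; this step is one of the 171 steps counted.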